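Read from the structures as drawn, the dipole `[O-:1][N+:3]#[C:5]c1cccc(F)c1` carries a meta-fluorophenyl ring on C5, which is joined through N3 to the terminal oxygen O1. The alkene `[CH2:6]=[C:2](Cl)C=O` has an unsubstituted methylene end, C6, and an internal carbon, C2, that bears both a chlorine atom and the aldehyde group. In the product `O=C[C@@:2]1(Cl)[CH2:6][C:5](c2cccc(F)c2)=[N:3][O:1]1` the new bonds C5-C6 and O1-C2 have formed, and the molecule holds a ring of five atoms. At the saddle point the aldehyde carbonyl group is s-cis to the reacting double bond.

From these structures the forecaster reasoned that the aldehyde conjugated with the double bond should make the alkene a good partner for the dipole. It reasoned that the chlorine would add an inductive pull. The aryl ring was thought to be largely a spectator, and the forecaster expected its cost to stay small because C5 meets the methylene end. The barrier should then be moderate and somewhat reduced by the carbonyl group. The forecaster expected a strong release of energy, since two sigma bonds would replace two pi bonds.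

A convention is needed at this point: unless something else is named, an energy here is an electronic energy at ωB97M-V/def2-TZVP on geometries from B3LYP-D3(BJ)/def2-SVP in the gas phase, and a barrier is counted from the separated molecules. For this cycloaddition the calculation gives a barrier in electronic energy above the separated molecules at ωB97M-V/def2-TZVP//B3LYP-D3(BJ)/def2-SVP in the gas phase that comes to 10.3 kcal/mol. On the height of the climb, the blind forecast of 11.5 kcal/mol for the barrier in electronic energy above the separated molecules at ωB97M-V/def2-TZVP//B3LYP-D3(BJ)/def2-SVP in the gas phase came out 1.2 kcal/mol too high, which counts as a hit. The energy balance of the whole step is a reaction energy in electronic energy between the separate, relaxed molecules of the two sides at ωB97M-V/def2-TZVP//B3LYP-D3(BJ)/def2-SVP in the gas phase that comes to -51.3 kcal/mol. The blind forecast of -44.0 kcal/mol for the reaction energy in electronic energy between the separate, relaxed molecules of the two sides at ωB97M-V/def2-TZVP//B3LYP-D3(BJ)/def2-SVP in the gas phase came out 7.3 kcal/mol too high.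

The same saddle point yields other numbers once the kind of energy is changed. Zero-point energy is the vibrational energy that a molecule keeps even in its ground vibrational state. With that term included one finds a barrier in electronic energy with zero-point energy above the separated molecules at ωB97M-V/def2-TZVP//B3LYP-D3(BJ)/def2-SVP in the gas phase that comes to 11.1 kcal/mol. The enthalpy version is a barrier in enthalpy above the separated molecules at ωB97M-V/def2-TZVP//B3LYP-D3(BJ)/def2-SVP in the gas phase that comes to 10.8 kcal/mol. The step to free energy is of another size: going from electronic energy to free energy (harmonic, 1 atm) at B3LYP-D3(BJ)/def2-SVP in the gas phase raises the barrier, counted from the separated molecules, by 13.5 kcal/mol. The resulting value is a barrier in free energy (harmonic, 1 atm) above the separated molecules at ωB97M-V/def2-TZVP//B3LYP-D3(BJ)/def2-SVP in the gas phase that comes to 23.8 kcal/mol. Treating the low modes differently leads to a barrier in free energy (low modes after Grimme, 1 atm) above the separated molecules at ωB97M-V/def2-TZVP//B3LYP-D3(BJ)/def2-SVP in the gas phase that comes to 24.7 kcal/mol. Changing the standard state as well leaves a barrier in free energy (low modes after Grimme, 1 M) above the separated molecules at ωB97M-V/def2-TZVP//B3LYP-D3(BJ)/def2-SVP in the gas phase that comes to 22.8 kcal/mol.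

Next comes the level of theory: keeping the structures of the saddle point and of the minima on both sides as B3LYP-D3(BJ)/def2-SVP gave them, the barrier in electronic energy above the separated molecules in the gas phase is 4.7 kcal/mol at B3LYP-D3(BJ)/def2-SVP, 3.6 kcal/mol at B3LYP-D3(BJ)/6-31G(d), 7.1 kcal/mol at PBE0-D3(BJ)/def2-TZVP, 12.1 kcal/mol at ωB97X-D/def2-TZVP and 10.3 kcal/mol at ωB97M-V/def2-TZVP. Against the geometry's own level, going from B3LYP-D3(BJ)/def2-SVP to ωB97X-D/def2-TZVP//B3LYP-D3(BJ)/def2-SVP, in electronic energy in the gas phase, raises the barrier, counted from the separated molecules, by 7.4 kcal/mol. For the other hybrid in the larger basis, going from B3LYP-D3(BJ)/def2-SVP to PBE0-D3(BJ)/def2-TZVP//B3LYP-D3(BJ)/def2-SVP, in electronic energy in the gas phase, raises the barrier, counted from the separated molecules, by 2.4 kcal/mol. The medium remains: going from the gas phase to the SMD (solvation model based on density) continuum model of acetonitrile at B3LYP-D3(BJ)/def2-SVP, in electronic energy, moves the barrier, counted from the separated molecules, by 0.1 kcal/mol, which counts as about the same. For the other solvent, going from the gas phase to the SMD (solvation model based on density) continuum model of toluene at B3LYP-D3(BJ)/def2-SVP, in electronic energy, moves the barrier, counted from the separated molecules, by 0.6 kcal/mol, which counts as about the same.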